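Take the bonds first, and read them off the drawing: `COC(=O)C[C:5]([C-:4](C#N)[N+:9](C1CC1)=[CH2:2])=[O:1]>>COC(=O)C[C:5]1=[C:4](C#N)[N:9](C2CC2)[CH2:2][O:1]1`. One bond has to be made, C2-O1, and none of the drawn bonds has to break outright. Does that finish the bookkeeping? Look at what the new bond does to its neighbours. N9-C2 drops to a single bond. C5-O1 drops to a single bond as well. C4-C5 rises to a double bond. The reactant carries a formal plus on N9 and a formal minus on C4, and the product carries neither charge. The cyano group stays on C4, the cyclopropyl group stays on N9, and the side chain with the ester group stays on C5. What do you get in the end? The product holds a five-membered ring with one oxygen and one nitrogen in it.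

The step drawn here, read from left to right, is a ring closure of an acyl azomethine ylide to a 4-oxazoline.

What is open? How high is the saddle point between these two structures? How far does that height depend on the method behind it, and on the surroundings? And where does the step end, measured from its start? One saddle point can carry several numbers, all of them correct. Start with the convention: here the level is ωB97M-V/def2-TZVP//B3LYP-D3(BJ)/def2-SVP in the gas phase, energies are told in electronic energy and a barrier is measured from the reactant at its lowest located minimum, save where something else is named. The ring closure meets a barrier of 7.4 kcal/mol above the reactant at its lowest located minimum, in electronic energy at ωB97M-V/def2-TZVP//B3LYP-D3(BJ)/def2-SVP in the gas phase.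

What does the same saddle point give under other methods? With the saddle point and the minima on both sides kept as optimised at B3LYP-D3(BJ)/def2-SVP, the barrier in electronic energy above the reactant at its lowest located minimum in the gas phase comes to 8.4 kcal/mol at B3LYP-D3(BJ)/def2-SVP, 9.2 kcal/mol at B3LYP/6-31G(d), 9.6 kcal/mol at B3LYP-D3(BJ)/def2-TZVP, 8.0 kcal/mol at PBE0-D3(BJ)/def2-TZVP and 7.4 kcal/mol at ωB97M-V/def2-TZVP.

Now hold the methods one at a time against the one that produced the geometries. Begin with the small basis set. Set against B3LYP-D3(BJ)/def2-SVP, B3LYP/6-31G(d)//B3LYP-D3(BJ)/def2-SVP moves the barrier, counted from the reactant at its lowest located minimum, by 0.8 kcal/mol: the two values count as about the same (this shift includes the effect of dropping the dispersion correction); both barriers are in electronic energy in the gas phase. What about the same functional with its large basis set? Set against B3LYP-D3(BJ)/def2-SVP, B3LYP-D3(BJ)/def2-TZVP//B3LYP-D3(BJ)/def2-SVP raises the barrier, counted from the reactant at its lowest located minimum, by 1.2 kcal/mol; both barriers are in electronic energy in the gas phase. And the other functional of that pair? Set against B3LYP-D3(BJ)/def2-SVP, PBE0-D3(BJ)/def2-TZVP//B3LYP-D3(BJ)/def2-SVP moves the barrier, counted from the reactant at its lowest located minimum, by 0.4 kcal/mol: the two values count as about the same; both barriers are in electronic energy in the gas phase.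

Last come the surroundings. What happens to the barrier once a continuum takes the place of empty space? Here is one solvent, under two models. At B3LYP-D3(BJ)/def2-SVP, in electronic energy, a conductor-like polarizable continuum model of acetonitrile in place of the gas phase raises the barrier, counted from the reactant at its lowest located minimum, by 2.4 kcal/mol. Now the second model: at B3LYP-D3(BJ)/def2-SVP, in electronic energy, the SMD (solvation model based on density) continuum model of acetonitrile in place of the gas phase raises the barrier, counted from the reactant at its lowest located minimum, by 1.8 kcal/mol. Here is the other solvent, again under two models. At B3LYP-D3(BJ)/def2-SVP, in electronic energy, a conductor-like polarizable continuum model of toluene in place of the gas phase raises the barrier, counted from the reactant at its lowest located minimum, by 1.3 kcal/mol. Now its second model: at B3LYP-D3(BJ)/def2-SVP, in electronic energy, the SMD (solvation model based on density) continuum model of toluene in place of the gas phase raises the barrier, counted from the reactant at its lowest located minimum, by 1.2 kcal/mol.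

Where does the step lead? The step has a -5.3 kcal/mol reaction energy between the minima at the two ends of the path, in electronic energy at B3LYP-D3(BJ)/def2-SVP in the gas phase. The same step shows a -11.2 kcal/mol reaction energy between the minima at the two ends of the path, in electronic energy at ωB97M-V/def2-TZVP//B3LYP-D3(BJ)/def2-SVP in the gas phase.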